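The structures as drawn, `c1cc(cc2c1OC(C)(C)[C@@H]([OH:9])[C@@H]2n1oc2c(ccc(Cl)c2)c1=O)C#N.c1cc(cc[n+:1]1[C:8](C(C)C)=O)N1CCCC1.CC(=O)[O-:6]>>[C@@H]1([C@@H](c2c(ccc(C#N)c2)OC1(C)C)n1c(c2ccc(cc2o1)Cl)=O)[O:9][C:8](=O)C(C)C.C(C)([OH:6])=O.c1[n:1]ccc(N2CCCC2)c1`, put a hydroxyl group on a ring carbon of the substrate: O9 carries H9, and its carbon stands between a carbon with two methyl groups and a carbon bearing a ring nitrogen. C8, the carbonyl carbon of the isobutyryl pyrrolidinopyridinium, carries an isopropyl group and is bonded to N1, the positively charged ring nitrogen. The pyrrolidine ring stands on the ring carbon opposite N1. O6 of the acetate bears the negative charge. As drawn, the step is an acyl transfer from an acyl pyridinium ion to an alcohol, with a carboxylate taking the proton. O9-C8 forms, H9-O6 forms, C8-N1 breaks and O9-H9 breaks.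

The forecaster pictured O9 attacking C8 with the acetate removing H9 as a general base. The forecaster expected a tightly bound ion pair in the gas phase, and that binding should raise the barrier since the partners would have to reorganise before O9 reaches C8. The forecaster judged the isobutyryl pyrrolidinopyridinium a very strong electrophile, somewhat tempered by the pyrrolidino group. Loss of charge should also help, and the branched groups around C8 and the hydroxyl carbon should add some cost. The forecaster reasoned that an alcohol oxygen would be a poor nucleophile until it had lost much of its proton. Acetate should be a strong base in the gas phase. The forecaster expected H9-O6 in the transition structure to be close to a normal hydroxyl bond. The highly electrophilic carbonyl should allow an early approach of O9, so O9-C8 should remain clearly longer than a finished single bond.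

What does the saddle point look like? The optimised structure shows lengths of 1.99 Å for O9-C8 and 1.03 Å for H9-O6 and 1.52 Å for C8-N1 and 1.53 Å for O9-H9 at the transition state. For comparison, the reactants show C8-N1 at 1.45 Å in the path's first minimum and an O9-H9 distance of 1.01 Å at the reactant end of the path. The products show an O9-C8 length of 1.38 Å at the product end and an H9-O6 distance of 0.97 Å at the path's product end. Concerning the new carbon-oxygen contact, the blind guess of 1.75 Å for O9-C8 at the transition state is 0.24 Å shorter than the calculated value. The forecast of 1.12 Å for H9-O6 is 0.09 Å longer than the calculated value. The Wiberg bond orders are those of GFN2-xTB. The forming bonds show a bond order of 0.34 for O9-C8 in the transition structure and a bond order of 0.69 for H9-O6. The breaking bonds show a bond order of 0.84 for C8-N1 and a bond order of 0.15 for O9-H9.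

What is the barrier? Counting starts at the minimum at the start of the path, in gas-phase electronic energy; in that minimum the molecules form one complex. OrbMol v2 (a neural network potential) yielded both geometries and energies. The potential approximates ωB97M-V/def2-TZVPD. Each electronic energy holds a correction from a small network taught on related steps at the potential's target DFT level. The step has an activation barrier of 8.0 kcal/mol. The blind guess of 12.0 kcal/mol for the barrier lies 4.0 kcal/mol over the calculated value. For the overall change, the calculation reports an energy change of -11.7 kcal/mol, from one end of the path to the other, where the products stay together as one complex. A single arrangement and conformer of the partners was followed, and a lower one is not ruled out. Zero-point energy is missing from the electronic energies, and a hydrogen moves in this step. At the end of this path the pyridine has left the carbon; a shallow tetrahedral adduct on the way is not ruled out at the reference level.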